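For `[C@H]1(n2cc(F)c(=O)[nH:6][c:3]2=[O:5])CO[C@H](CO)[C@H](C1)O.C[OH:1]>>[C@@H]1(OC[C@H](n2[c:3]([OH:5])[n:6]c(c(F)c2)=O)C[C@@H]1O)CO.C[OH:1]`, two bonds have to form, O5-H1 and H6-O1, and two have to break, N6-H6 and H1-O1. As drawn, the step is a proton shift from a nitrogen to the oxygen of the carbonyl group beside it, with methanol carrying the proton. In the substrate, N6 and C3 belong to a ring of six atoms: N6 carries H6 and stands between C3 and a second carbonyl carbon, and C3 carries O5. The fluorine sits on the carbon next to that second carbonyl carbon. The ring nitrogen on the other side of C3 bears a second six-membered ring, which holds one oxygen atom, a hydroxyl group and a hydroxymethyl group. In the methanol, O1 carries H1 and a methyl group. In the product, C3 carries the hydroxyl group made of O5 and the former H1, and N6 carries no hydrogen; the second product is methanol again, with the former H6 on O1.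

Two hydrogens have to change partners, with O1 giving up one and taking up the other. How long are the four bonds at the saddle point, and how much bond remains in each? GFN2-xTB gave the Wiberg bond orders. The two bonds that have to break measure an N6-H6 distance of 1.02 Å at the reactant end of the path and an H1-O1 distance of 0.97 Å at the start of the path. The computation finds an N6-H6 separation of 1.43 Å at the transition state and an H1-O1 distance of 1.14 Å in the transition state. Which of the two new bonds is the shorter there? H6-O1 at the saddle, 1.11 Å, is shorter than O5-H1, 1.30 Å. The optimised structure shows an O5-H1 bond order of 0.31 in the transition structure and an H6-O1 bond order of 0.59. For the two bonds that break, it has an N6-H6 bond order of 0.26 and an H1-O1 bond order of 0.52. Around C3, the two heavy-atom bonds carry an N6-C3 bond order of 1.34 and a C3-O5 bond order of 1.35. In the products, the new bonds measure an O5-H1 distance of 1.00 Å at the product end of the path and an H6-O1 distance of 0.98 Å at the end of the path.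

How high does the barrier lie, and where does the step finish? The neural network potential OrbMol v2 produced the energies and geometries. The potential imitates ωB97M-V with def2-TZVPD. Each electronic energy carries a correction from a small network trained on similar steps at the potential's target DFT level. Gas-phase electronic energy is meant, counted from the complex of the two partners. The proton shift has a barrier that comes to 19.0 kcal/mol. Its balance is a reaction energy that comes to 12.0 kcal/mol between the two end minima, where the products lie together as one complex. The barrier counts from a single conformer and arrangement of the partners, and a lower one may exist. Zero-point energy is not part of the electronic energies, while a hydrogen moves in this step.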